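A: Here are two reactions as drawn, `N#C[CH2:3][C:5]1(O)C[CH2:6]1>>N#C/[CH:3]=[C:5](\O)C[CH3:6]` and `C#[C:4][CH2:10][N:2]1C[CH2:9]1>>C1[N+:2]([CH2-:10])=[CH:9]1.C#[CH:4]`. I propose that we take the first reaction whole, then the second reaction, and then set the two side by side.
B: Agreed. What goes into the first reaction?
A: One molecule, `N#C[CH2:3][C:5]1(O)C[CH2:6]1`. It holds a ring of three carbon atoms. C5 is the ring carbon that carries a hydroxyl group and a side chain. The side chain begins with the methylene C3, which holds H3, and C3 is bonded in turn to a cyano group. C6 is one of the two ring methylenes next to C5.
B: Which bonds change?
A: C3-H3 breaks and C5-C6 breaks. C6-H3 forms. C5-C3 rises to a double bond.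
B: Then H3 leaves the side chain and ends on a carbon that stood in the ring. How are the reacting atoms arranged at the saddle point?
A: C3, H3, C6 and C5 form a ring of four atoms there.
B: And what is there at the end that was not there at the start?
A: The product is `N#C/[CH:3]=[C:5](\O)C[CH3:6]`, again one molecule. The three-membered ring is gone. C6, now holding the former H3, is the methyl end of an ethyl group on C5. C5 keeps its hydroxyl group and is drawn with a double bond to C3, and C3 keeps its cyano group.
B: How high is the barrier, and in which kind of energy is it told?
A: The level is ωB97M-V/def2-TZVP on geometries from B3LYP-D3(BJ)/def2-SVP in the gas phase throughout; each barrier is counted from the minimum at the reactant end of the path. Temperature 298.15 K; zero-point and thermal terms from the frequencies at B3LYP-D3(BJ)/def2-SVP. From electronic energy to free energy, the first reaction's barrier in kcal/mol reads 79.1, 74.0 (zero-point energy added), 74.1 (enthalpy), 73.9 (free energy, harmonic, 1 atm), 73.8 (free energy, low modes after Grimme, 1 M).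
B: Now the second reaction. What goes in?
A: Again one molecule, `C#[C:4][CH2:10][N:2]1C[CH2:9]1`. It holds a three-membered ring too, here of the nitrogen N2 and two carbons. C9 is a ring carbon and holds H9. N2 carries the methylene C10, and C10 is bonded to C4, the inner carbon of a terminal alkyne.
B: Which bonds change here?
A: C4-C10 breaks and C9-H9 breaks. C4-H9 forms.
B: Then the alkyne unit departs with a hydrogen taken from the ring. What is left?
A: Two molecules come out. One is `C#[CH:4]`, ethyne, in which C4 holds the former H9. The other is `C1[N+:2]([CH2-:10])=[CH:9]1`. Its three-membered ring is kept. N2 is drawn with a positive charge and a double bond inside the ring to C9, and C10 stays on N2 as a methylene drawn with a negative charge.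
B: Formal charges appear that the reactant did not have. What does the calculation give for this barrier?
A: The second reaction's barrier in kcal/mol: electronic energy 84.0; with zero-point energy 79.5; enthalpy 79.6; free energy (harmonic, 1 atm) 79.4; free energy (low modes after Grimme, 1 M) 79.4.
B: Put the drawings side by side. Where are the two alike?
A: Each reactant has a three-membered ring, a triple bond at the end of a side chain, and a methylene between the two. In each, two bonds break and one forms, and the hydrogen goes from carbon to carbon.
B: And where do they part?
A: One ring is all carbon and opens. The other contains nitrogen and stays closed. One reactant has a hydroxyl group and a cyano group, the other an alkyne and no oxygen. In one the hydrogen comes from the side chain and goes to a ring carbon. In the other it comes from a ring carbon and goes to the side chain, which then leaves. There is much that differs, then. As for the count of molecules, the second reaction's one reactant molecule ends as two molecules, the first reaction's stays one; in both a hydrogen is among the atoms whose bonds form or break.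
B: What does the zero-point energy do to each barrier?
A: In the calculation, adding zero-point energy moves the first reaction's barrier by -5.1 kcal/mol and the second reaction's by -4.5 kcal/mol: the first reaction's step is the lower by 0.6 kcal/mol.
B: And the step on from the enthalpy?
A: Here from enthalpy to free energy (harmonic, 1 atm) the first reaction's barrier shifts by -0.2 kcal/mol and the second's by -0.2 kcal/mol: the two steps are about the same.
B: How do the two zero-point steps stand among other computed reactions of their kinds?
A: For the ring opening, -5.1 kcal/mol is the first reaction's zero-point step; the 5,363 computed reactions in which one molecule stays one have a median of -2.2 kcal/mol, with the first tenth at -3.9 kcal/mol and the last at -0.9 kcal/mol: it lies below the first. For the fragmentation, the second reaction's zero-point step, -4.5 kcal/mol, lies between the first and the last tenth of the 1,588 computed reactions in which one molecule ends as more: median -4.2 kcal/mol, first and last tenth -6.1 kcal/mol and -2.3 kcal/mol.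
B: What of the change of standard state?
A: Moving the standard state from 1 atm to 1 M leaves both free-energy barriers as they are: in each reaction one species goes in and one saddle point comes out.
B: What becomes of the gap between the two barriers along the way?
A: The computed answer: counted as the first reaction's barrier less the second's, the gap is -4.9 kcal/mol in electronic energy and -5.6 kcal/mol in free energy (low modes after Grimme, 1 M): it has moved by less than 1.0 kcal/mol.
B: Which of the two has the lower zero-point step, set beside other such pairs?
A: For this pair, against the run of pairs of this kind, of which 73 in 100 show it, the reaction whose molecule ends as more does not have the lower zero-point step.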